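`CCC(C)(C)[C:8]#[CH:4].C[BH:5]C>>CCC(C)(C)/[CH:8]=[CH:4]/[B:5](C)C`

`CC(C)(Cl)[C:8]#[CH:4].C[BH:5]C>>CC(C)(Cl)/[CH:8]=[CH:4]/[B:5](C)C`

The two reactions shown share their class: either one, taken from left to right as drawn, is a hydroboration of an alkyne by a free monomeric borane, boron and hydrogen adding to one side over four centres.

Single change between the two: the ethyl member has an ethyl group where the chloro member has a chlorine atom, on the saturated carbon bonded to C8. Left-hand side, each reaction: two separate molecules. One is a terminal alkyne, with C4 as the end carbon and C8 as the inner one. The other is dimethylborane, the same molecule in both members, with H5 on B5. Right-hand side, each reaction: one molecule, an alkenylborane, with the dimethylboryl group on C4 and the former H5 on C8. Bonds, for both members at once: the right-hand side has C4-B5 and C8-H5, which the left-hand side lacks. B5-H5 is gone. C4-C8 is drawn triple on the left and double on the right. Note to self on position: the changed group is on neither C4 nor C8. On each side it is attached to the carbon next to C8, so it stands on a neighbour of an atom whose bonds change, and C4 and B5 lie further off from it.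

One definition serves both members: right-hand side less left-hand side, taken between the separate, relaxed molecules of the two sides; the structures of reactants and products were optimised once, in the gas phase, and both media use them; what is compared throughout is the electronic reaction energy at B3LYP-D3(BJ)/def2-SVP; lower means more negative or less positive, and a lower member is named only where the two differ by more than 1.0 kcal/mol.

In the gas phase the reaction energy of the ethyl member is -53.9 kcal/mol and that of the chloro member -56.7 kcal/mol; the chloro member's reaction energy is the lower of the two, by 2.8 kcal/mol.

In a conductor-like polarizable continuum model of acetonitrile the ethyl member shows a reaction energy of -51.8 kcal/mol, the chloro member one of -55.0 kcal/mol: a difference of 3.2 kcal/mol, and the chloro member lies lower.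

Run the chloro member's reaction forwards and the ethyl member's backwards, on paper: the energy of that exchange is the chloro member's reaction energy less the ethyl member's.

Between the gas phase and the conductor-like model of acetonitrile the shifts in reaction energy are +2.1 kcal/mol for the ethyl member, +1.7 kcal/mol for the chloro member; the difference between the two changes by 0.4 kcal/mol, from -2.8 kcal/mol to -3.2 kcal/mol.

For this class the count runs over 75 pairs, which draw on 50 reactions: one reaction energy shifts by 2.0 kcal/mol and a pair's difference by 0.2 kcal/mol (median sizes); in eight pairs out of ten the difference changes by 0.5 kcal/mol at most; 50 pairs can be ranked in the gas phase, and in the conductor-like model of acetonitrile the ranking is unchanged in 48, reversed in none and lost, as too close, in 2; this pair was itself counted.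

On a further pair from this class, take the difference as it stands in the gas phase and use that value in the conductor-like model of acetonitrile: eight pairs out of ten stay within 0.5 kcal/mol; in 48 of the 50 ranked pairs the lower member stays the same; for a single reaction energy the median shift is 2.0 kcal/mol, two times the difference's 0.2 kcal/mol or more; the 0.5 kcal/mol reflects how the differences scatter, not how accurate the continuum model is.

This pair: a change of 0.4 kcal/mol in the difference, within the 0.5 kcal/mol that covers eight pairs in ten; in the gas phase as in the conductor-like model of acetonitrile, the lower reaction energy belongs to the chloro member.

How often such an estimate holds was counted on some computed cases of the class; for further cases it may hold less often.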